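`FC(F)[CH2:3][OH:4].CC(C)CC[CH:6]=[O:8]`

A difluoromethyl group sits on C3 in the reaction `FC(F)[CH2:3][OH:4].CC(C)CC[CH:6]=[O:8]>>FC(F)[CH:3]=[O:4].CC(C)CC[CH2:6][OH:8]`, and the same carbon carries the hydroxyl O4-H4 and the hydrogen H3. C6 is the carbonyl carbon of an aldehyde with a branched alkyl chain, and it is double-bonded to O8.

Which bonds change? H3-C3 and O4-H4 break, while H3-C6 and H4-O8 form. C3-O4 rises to a double bond and C6-O8 drops to a single bond. As drawn, from left to right, this step is an uncatalysed transfer of two hydrogens from an alcohol to a carbonyl group.

What should the exchange cost? The forecaster reasoned that a fluorinated group next to a carbonyl would destabilise that carbonyl. It thought the same group would do little to the saturated alcohol. Oxidising the fluorinated alcohol should therefore cost more than oxidising a plain primary alcohol. Reducing the ordinary aldehyde should give back only the ordinary amount. The net exchange should then run uphill.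

And the barrier? The forecaster pictured the two hydrogens moving in one event. It reasoned that no metal or acid would polarise the carbonyl. The forecaster argued that the transfer had to stretch a carbon-hydrogen bond and an oxygen-hydrogen bond at once, with poor orbital alignment and partial charge separation. It expected the fluorinated carbon to make the departure of H3 somewhat harder and to push the barrier up.

How high does the saddle point stand? From here on, the setting, unless another is named: electronic energy, ωB97M-V/def2-TZVP//B3LYP-D3(BJ)/def2-SVP, the gas phase, with a barrier measured from the separated molecules. The calculation arrives at a 32.9 kcal/mol barrier above the separated molecules, in electronic energy at ωB97M-V/def2-TZVP//B3LYP-D3(BJ)/def2-SVP in the gas phase. The blind forecast of 46.0 kcal/mol for the barrier in electronic energy above the separated molecules at ωB97M-V/def2-TZVP//B3LYP-D3(BJ)/def2-SVP in the gas phase came out 13.1 kcal/mol too high.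

Where does the count begin? The separated molecules are one zero, and the complex of the two partners is another. The same saddle point has a 38.6 kcal/mol barrier above the complex of the two partners, in electronic energy at ωB97M-V/def2-TZVP//B3LYP-D3(BJ)/def2-SVP in the gas phase. Counted from the complex of the two partners the barrier in electronic energy at B3LYP-D3(BJ)/def2-SVP in the gas phase is 8.8 kcal/mol higher than counted from the separated molecules. One caution: in a basis of this size each partner borrows the other's basis functions once the two are close, which lowers the complex and the transition state by a few kcal/mol against the separated molecules (basis-set superposition).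

What do other levels make of this saddle point? On the geometries optimised at B3LYP-D3(BJ)/def2-SVP, the saddle point's and those of the minima on both sides, the barrier in electronic energy above the separated molecules in the gas phase comes to 24.3 kcal/mol at B3LYP-D3(BJ)/def2-SVP, 32.7 kcal/mol at M06-2X/6-311+G(d,p), 22.4 kcal/mol at PBE0-D3(BJ)/def2-SVP, 27.9 kcal/mol at ωB97X-D/def2-SVP and 32.9 kcal/mol at ωB97M-V/def2-TZVP. One level at a time, set against B3LYP-D3(BJ)/def2-SVP, M06-2X/6-311+G(d,p)//B3LYP-D3(BJ)/def2-SVP raises the barrier, counted from the separated molecules, by 8.4 kcal/mol; both barriers are in electronic energy in the gas phase. Next, set against B3LYP-D3(BJ)/def2-SVP, ωB97X-D/def2-SVP//B3LYP-D3(BJ)/def2-SVP raises the barrier, counted from the separated molecules, by 3.6 kcal/mol; both barriers are in electronic energy in the gas phase. Then, set against B3LYP-D3(BJ)/def2-SVP, PBE0-D3(BJ)/def2-SVP//B3LYP-D3(BJ)/def2-SVP lowers the barrier, counted from the separated molecules, by 1.9 kcal/mol; both barriers are in electronic energy in the gas phase.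

What does a surrounding continuum do? Two models and two solvents remain. At B3LYP-D3(BJ)/def2-SVP, in electronic energy, a conductor-like polarizable continuum model of acetonitrile in place of the gas phase raises the barrier, counted from the separated molecules, by 2.2 kcal/mol. Switching the model, at B3LYP-D3(BJ)/def2-SVP, in electronic energy, the SMD (solvation model based on density) continuum model of acetonitrile in place of the gas phase raises the barrier, counted from the separated molecules, by 1.1 kcal/mol. For the other solvent, at B3LYP-D3(BJ)/def2-SVP, in electronic energy, a conductor-like polarizable continuum model of toluene in place of the gas phase raises the barrier, counted from the separated molecules, by 1.3 kcal/mol. Switching the model once more, at B3LYP-D3(BJ)/def2-SVP, in electronic energy, the SMD (solvation model based on density) continuum model of toluene in place of the gas phase moves the barrier, counted from the separated molecules, by 0.7 kcal/mol: the two values count as about the same.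

Where does the step lead? The step carries a reaction energy that comes to 8.2 kcal/mol between the minima at the two ends of the path, in electronic energy at B3LYP-D3(BJ)/def2-SVP in the gas phase. The calculation also yields a reaction energy that comes to 9.1 kcal/mol between the minima at the two ends of the path, in electronic energy at ωB97M-V/def2-TZVP//B3LYP-D3(BJ)/def2-SVP in the gas phase. The two sides have a reaction energy that comes to 9.4 kcal/mol between the separate, relaxed molecules of the two sides, in electronic energy at ωB97M-V/def2-TZVP//B3LYP-D3(BJ)/def2-SVP in the gas phase. The blind forecast of 6.0 kcal/mol for the reaction energy in electronic energy between the separate, relaxed molecules of the two sides at ωB97M-V/def2-TZVP//B3LYP-D3(BJ)/def2-SVP in the gas phase came out 3.4 kcal/mol too low.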